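`CO[B:2](OC)[CH2:9]/[CH:5]=[CH:6]/Cl.FC(F)C[CH:3]=[O:1]`

C6-C3 forms, B2-O1 forms and C9-B2 breaks in `CO[B:2](OC)[CH2:9]/[CH:5]=[CH:6]/Cl.FC(F)C[CH:3]=[O:1]>>CO[B:2](OC)[O:1][C@@H:3](CC(F)F)[C@H:6](Cl)[CH:5]=[CH2:9]`. As drawn, from left to right, this step is an allylboration of an aldehyde.

On the left stands `CO[B:2]([CH2:9]/[CH:5]=[CH:6]/Cl)OC`. B2 carries two methoxy groups and, through C9, a three-carbon chain: C9 is a methylene, C5 and C6 share the double bond, and C6 bears a chlorine, drawn trans to C9 across that double bond. Its partner is `[O:1]=[CH:3]CC(F)F`, an aldehyde whose carbonyl carbon C3 holds O1, one hydrogen and a methylene that leads on to a carbon with two fluorines. On the right stands a single molecule, `C=C[C@@H](Cl)[C@H](CC(F)F)OB(OC)OC`.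

In that molecule the new bond C6-C3 joins the chlorine-bearing end of the chain to the carbonyl carbon. B2 passes from C9 to O1 and has three oxygens around it, O1 and the two methoxy oxygens. The carbonyl is gone, as O1-C3 drops to a single bond. In the chain, C6-C5 drops to a single bond and C5-C9 rises to a double bond, which leaves C9 as a terminal methylene. C3 now bears O1, a hydrogen, the fluorinated chain and C6. C6 bears the chlorine, a hydrogen, C3 and C5, and the product is drawn with a defined configuration at both C3 and C6. At the transition state, B2, C9, C5, C6, C3 and O1 form a ring of six atoms, a boat.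

Reaction energies are differences between the separate, relaxed molecules of the two sides; electronic energies in the gas phase are used throughout; the two levels differ in how the energy is computed, not in the structures: the geometries are those of B3LYP-D3(BJ)/def2-SVP. For this step the calculation gives a reaction energy of -41.6 kcal/mol at B3LYP/def2-SVP and of -49.1 kcal/mol at B3LYP-D3(BJ)/def2-SVP: the reaction energy shifts by -7.5 kcal/mol. Within the class, over 98 counted steps, the shift has its median at -5.9 kcal/mol; -7.0 kcal/mol to -4.7 kcal/mol holds eight of ten; this step, one of those counted, lies under that span. Given a further step of the class, take 5.9 kcal/mol off its reaction energy at B3LYP/def2-SVP to estimate the one at B3LYP-D3(BJ)/def2-SVP, give or take 1.2 kcal/mol, that span's farthest reach from its median; that margin is on the change of level alone. On this step: -41.6 kcal/mol less 5.9 kcal/mol gives -47.5 kcal/mol, against -49.1 kcal/mol at B3LYP-D3(BJ)/def2-SVP, a gap of 1.6 kcal/mol, outside the margin.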